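The structure is `CCn1ccc2c1cc[c:8](-[c:4]1[c:3](-[c:5]3[c:1]([OH:10])ccc(F)[cH:2]3)[n:11]c(N)n[cH:6]1)[cH:7]2`. Start at the ethyl group: it sits on the nitrogen of a five-membered ring, and that ring is fused to a six-membered ring. C8 of the six-membered ring is bonded to C4 of an aminopyrimidine, whose amino group lies between the two ring nitrogens, one of them N11. Next to C4 stands C3, and C3-C5 leads on to a phenol ring carrying fluorine on the carbon beyond C2. That bond, C3-C5, is the moving part. No bond forms or breaks: this is a biaryl-type turn through the plane. Of the four atoms beside the axis, N11 is bare, C4 bears an aryl ring, C2 bears a hydrogen and C1 bears a hydroxy group. Behind both geometries and energies stands a neural network potential named OrbMol v2. Going through the plane brings C4 past C2 and N11 past C1.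

The forecaster began on the side of N11, where the hydroxyl on C1 could donate its hydrogen to the ring nitrogen and close a six-membered chelate, a contact strengthened by the amino group's push on that nitrogen. This attraction, the forecaster reasoned, favoured coplanar rings and held the hydroxyl beside N11, while the fluorine para to it was thought to matter little. On the other side, C2 carried only H2, yet it faced C4 with its large bicyclic aryl group, which was pictured steeply twisted, with H2 aimed at its face and at C8; this crowding was judged real but moderate, and it opposed full flatness. The forecaster therefore settled on a moderately twisted minimum that kept a slightly bent hydrogen bond. The flat form in question was taken as the favourable one, with the hydroxyl beside N11 and only H2 beside C4, where a shorter hydrogen bond and better conjugation offset most of the cost of pressing H2 against the aryl group. The neighbouring aryl group was also expected to tilt and relieve strain. The barrier was accordingly forecast as small, a shallow well on each side of the plane rather than a true hindered passage.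

The potential was trained to match ωB97M-V in def2-TZVPD. The calculation opens with the geometry. Before the turn the twist about C3-C5 is about 35°, at the transition state 2°, after the turn about 35°. For the twist at the start the guess was 28°, about 7° too narrow. The dihedral angle C4-C3-C5-C1 measures 178° in the transition state. Where C4 passes C2, C8···H2 closes to 2.23 Å at the saddle. At the saddle point, where N11 meets C1, N11···H10 is down to 1.65 Å. C3-C5 is 1.48 Å before the turn, 1.49 Å at the saddle point and 1.48 Å after the turn. Before the turn the angle C4-C3-C5 is 124°, at the saddle point 127°, after the turn 124°. C8-C4 turns as well on the way. The energy comes next. Numbers mean gas-phase electronic energy, measured from the starting minimum. The passage has a barrier of 2.6 kcal/mol. The path was traced from a single initial conformer. The end lies at 0.6 kcal/mol against the start, which counts as level. The guess for the barrier, 1.5 kcal/mol, proved 1.1 kcal/mol too low. A second flat form, C4 beside C1, was left out.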